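Both reactions start from the same four-membered ring, in its methoxy form `CO[C@H]1CC(C(F)(F)F)=N1` and its fluoro form `F[C@@H]1CC(C(F)(F)F)=N1`. The methoxy reaction as drawn is `CO[C@H:3]1[CH2:4][C:2](C(F)(F)F)=[N:7]1>>CO/[CH:3]=[N:7]/[C:2](C(F)(F)F)=[CH2:4]`, and the fluoro reaction carries the same labels. The ring holds C2, N7, C3 and C4: C2 bears the trifluoromethyl group and is doubly bonded to N7, C4 is a methylene, and C3 bears one hydrogen and the varied group. In both reactions C4-C3 breaks and the ring opens to a chain. N7-C3 rises to a double bond, C4-C2 rises to a double bond, and C2-N7 drops to a single bond.

The one difference is the group on C3: methoxy in one member, fluoro in the other. C3 loses a bond in the step, and the group sits directly on that atom. What does replacing methoxy by fluoro at this position do to the barrier? What happens to the breaking bond at the saddle point? Where does each reaction end?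

Turning to energies, the level is ωB97M-V/def2-TZVP//B3LYP-D3(BJ)/def2-SVP in the gas phase and the energies are given in electronic energy, unless something else is named; a barrier is counted from the reactant at its lowest located minimum. Going from the methoxy member to the fluoro member raises the barrier in electronic energy above the reactant at its lowest located minimum at ωB97M-V/def2-TZVP//B3LYP-D3(BJ)/def2-SVP in the gas phase by 4.9 kcal/mol, from 24.7 kcal/mol to 29.6 kcal/mol.

Next come the two transition states. The bond to inspect is C4-C3, which joins the substituted carbon to the methylene. In the optimised structures, C4-C3 at the transition state of the methoxy member, 2.04 Å, and that bond at the transition state of the fluoro member, 2.06 Å, are about the same. Where on the path do the two saddle points stand? Bond orders are Wiberg bond orders in the IAO basis, at B3LYP-D3(BJ)/def2-SVP. In the calculation, the transition state is central in both members.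

At the other end of the step stand the two open chains, `[CH2:4]=[C:2](/[N:7]=[CH:3]/OC)C(F)(F)F` and `[CH2:4]=[C:2](/[N:7]=[CH:3]/F)C(F)(F)F`, with the varied group now on a carbon doubly bonded to N7. For these products, the reaction energy in electronic energy between the separate, relaxed molecules of the two sides at ωB97M-V/def2-TZVP//B3LYP-D3(BJ)/def2-SVP in the gas phase for the methoxy member, -15.1 kcal/mol, is lower than that for the fluoro member, -8.8 kcal/mol.

One further pair of barriers comes from the method that supplied the geometries. The barrier in electronic energy above the reactant at its lowest located minimum at B3LYP-D3(BJ)/def2-SVP in the gas phase for the methoxy member, 21.5 kcal/mol, is lower than that for the fluoro member, 26.6 kcal/mol.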